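On seeing `[H]/N=C/[N@+:7]1(C)[N-:3][N:8]1C`, the forecaster thought of a ring that should open easily. The drawing shows three nitrogens in one ring. N7 carries a formal positive charge, a methyl group and the carbon of the imine arm. N3 carries a formal negative charge and no substituent. N8 carries the other methyl group. In the product `[H]/N=C/[N:7](C)/[N:3]=[N:8]/C` the ring is gone: N7-N8 breaks, N3-N8 rises to a double bond, and both formal charges have disappeared from the drawing.

The forecaster reasoned that opening the ring would relieve the tension of the small ring and would cancel the separated charges. It reasoned that the open chain should gain further from the free pair on the amino nitrogen, which could spread into the neighbouring double bonds. The forecaster concluded that the step should release a great deal of energy, and it inferred that the transition state should therefore come early. The ring bond was expected to be stretched only part of the way toward its open-chain separation at that point. The forecaster argued that some barrier should remain, since the ring bond would have to stretch before the free pair on the anionic nitrogen could overlap with it. It thought that the methyl groups would have to turn as well.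

Now to the geometry of the ring bond itself. The optimised starting structure has an N7-N8 distance of 1.45 Å at the reactant end of the path. At the top of the path the calculation finds an N7-N8 distance of 1.65 Å at the transition state. On this length, the forecast of 1.95 Å for N7-N8 is 0.30 Å longer than the calculated value.

The next question is how far the bonding has changed at that point, and one convention is needed for it: by bond order is meant the Wiberg bond order in the IAO basis, by charge the IAO charge, at B3LYP-D3(BJ)/def2-SVP. The saddle point shows an N7-N8 bond order of 0.66 at the transition state and an N3-N8 bond order of 1.19. N7-N8 has covered 30% of the way to its product bond order. The charges on the two atoms that part can be read at both points. The starting ring has N7 with a charge of 0.18 e at the reactant end of the path and N8 with a charge of -0.09 e. The saddle point has N7 with a charge of 0.14 e at the transition state and N8 with a charge of -0.08 e. As for the course of the opening, the path has a single stage. Where the saddle point lies along that path: the blind forecast that the transition state would be early holds: this is an early transition state.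

What remains is the energy, and a word on how it is counted: energies are given in electronic energy at ωB97M-V/def2-TZVP//B3LYP-D3(BJ)/def2-SVP in the gas phase, unless something else is named, and a barrier is counted from the minimum at the reactant end of the path. From ring to open chain the computed change is a reaction energy of -76.9 kcal/mol in electronic energy between the minima at the two ends of the path at ωB97M-V/def2-TZVP//B3LYP-D3(BJ)/def2-SVP in the gas phase. The climb out of the ring comes out as a barrier of 7.3 kcal/mol in electronic energy above the minimum at the reactant end of the path at ωB97M-V/def2-TZVP//B3LYP-D3(BJ)/def2-SVP in the gas phase. The blind forecast of 10.0 kcal/mol for the barrier in electronic energy above the minimum at the reactant end of the path at ωB97M-V/def2-TZVP//B3LYP-D3(BJ)/def2-SVP in the gas phase lies 2.7 kcal/mol over the calculated value.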